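The bonds to be made and broken stand in the labels of `CCC(=O)[C:2]1=[CH:4][CH2:9][N:5]=[N:8][C@@H:7]1C>>CCC(=O)/[C:2]([CH:4]=[CH2:9])=[CH:7]\C.[N:5]#[N:8]`: C9-N5 and C7-N8 are the two that break, and the remaining changes lie in bonds between atoms already joined.

The step drawn here, read from left to right, is a retro-Diels-Alder loss of dinitrogen from a 3,6-dihydropyridazine to a diene.

The reactant `CCC(=O)[C:2]1=[CH:4][CH2:9][N:5]=[N:8][C@@H:7]1C` is a six-membered ring of C2, C4, C9, N5, N8 and C7. The ring holds two double bonds, one between N5 and N8 and one between C2 and C4. C9 is a methylene carbon between C4 and N5. C7 stands between N8 and C2, carries a methyl group and one hydrogen, and is the one stereocentre drawn in the ring. C2 carries a propanoyl group, a ketone with an ethyl group on its carbonyl carbon.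

The product side has two molecules. `[N:5]#[N:8]` is dinitrogen, made of N5 and N8, and N8-N5 rises to a triple bond. `[CH2:9]=[CH:4]/[C:2](=[CH:7]/C)C(=O)CC` is an open chain. C9-C4 rises to a double bond, with C9 as its terminal methylene carbon. C2-C7 rises to a double bond, with the methyl group on C7. C4-C2 drops to a single bond and links these two double bonds into the diene, with the propanoyl group on C2.

The two levels differ in how the energy is computed, not in the structures: the geometries are those of B3LYP-D3(BJ)/def2-SVP; the comparison is of electronic energies in the gas phase; a reaction energy is the difference between the separate, relaxed molecules of the two sides. This step's reaction energy reads -33.0 kcal/mol at M06-2X/def2-TZVP and -32.3 kcal/mol at ωB97M-V/def2-TZVP, a shift of +0.7 kcal/mol. In this class, with 345 steps counted, the shift has a median of +1.1 kcal/mol, eight of ten from +0.6 kcal/mol to +1.8 kcal/mol; this step is among those counted and lies inside that span. As to a further step of the class, the estimate of the reaction energy at ωB97M-V/def2-TZVP is the value at M06-2X/def2-TZVP plus 1.1 kcal/mol; 0.7 kcal/mol is the margin (how far that span reaches from its median); that margin is on the change of level alone. Applied to this step, the rule turns -33.0 kcal/mol into -31.9 kcal/mol (plus 1.1 kcal/mol); the value computed at ωB97M-V/def2-TZVP is -32.3 kcal/mol, 0.4 kcal/mol away, inside the margin.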